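The bonds to be made and broken can be read from the reaction as drawn, `C[Si](C)(C)O/[CH:2]=[CH:9]/[CH2:1][B:4]1OCCO1>>C[Si](C)(C)O[C@H:2]([CH:9]=[CH2:1])[B:4]1OCCO1`: B4-C2 forms and B4-C1 breaks. The step drawn here, read from left to right, is a 1,3-borotropic shift of an allylboron compound. The reactant, `C[Si](C)(C)O/[CH:2]=[CH:9]/[CH2:1][B:4]1OCCO1`, is a cyclic boronic ester. B4 stands in a five-membered ring, bonded to its two oxygen atoms, and a two-carbon bridge joins these oxygen atoms to each other. The third bond of B4 lies outside the ring and goes to C1. C1 is a methylene carbon bonded to B4 and C9. C9 bears one hydrogen and is joined to C2 by a double bond. C2 bears one hydrogen and a trimethylsilyloxy group, in which the oxygen links C2 to a silicon atom carrying three methyl groups. The oxygen on C2 and the carbon C1 on C9 stand trans across the C9-C2 double bond. The three carbons C1, C9 and C2 make up an allyl chain, with boron on one end and the trimethylsilyloxy group on the other. In the same step, C1-C9 rises to a double bond and C9-C2 drops to a single bond. The boron ring and the trimethylsilyloxy group are drawn unchanged on both sides. The product, `[CH2:1]=[CH:9][C@@H:2](O[Si](C)(C)C)[B:4]1OCCO1`, has a new terminal vinyl group made of C9 and C1, and C1 is now a methylene end without boron. C2 now bears hydrogen, oxygen, C9 and B4: four different substituents, so it is a stereocentre, drawn with one configuration. Both barriers are electronic energies in the gas phase, counted from the reactant at its lowest located minimum, on geometries from B3LYP-D3(BJ)/def2-SVP. This step's barrier is 44.6 kcal/mol at B3LYP-D3(BJ)/def2-SVP and 44.4 kcal/mol at ωB97M-V/def2-TZVP: it moves by -0.2 kcal/mol. The 49 steps of its class computed alike show -1.6 kcal/mol in the median for that change, eight of ten between -2.9 kcal/mol and -0.7 kcal/mol: this step lies over the upper end of that span. For a next step of this class computed alike: add the class's median to the barrier at B3LYP-D3(BJ)/def2-SVP and allow for 1.3 kcal/mol: in eight of ten or more of these steps the sum lay that near the barrier at ωB97M-V/def2-TZVP. This step's own sum, 43.0 kcal/mol, misses its barrier at ωB97M-V/def2-TZVP by 1.4 kcal/mol: more than the allowance; taken as it is, the barrier at B3LYP-D3(BJ)/def2-SVP misses that at ωB97M-V/def2-TZVP by 0.2 kcal/mol; this step is one of the 49 steps counted.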